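`Clc1ccc(/[CH:1]=[S+:9]/[O-:7])cc1.Br[C:8]#[CH:4]`

Two bonds have to be made in this step: C1-C8 forms and O7-C4 forms, and nothing drawn in the reactants breaks outright. Alongside them, C1-S9 drops to a single bond and C8-C4 drops from a triple to a double bond, while O7-S9 is drawn as a single bond on both sides. The whole change, with labels on the reacting atoms, is `Clc1ccc(/[CH:1]=[S+:9]/[O-:7])cc1.Br[C:8]#[CH:4]>>Clc1ccc([C@@H:1]2[S:9][O:7][CH:4]=[C:8]2Br)cc1`.

One reactant, `[O-:7]/[S+:9]=[CH:1]/c1ccc(Cl)cc1`, supplies a chain of three atoms, C1, S9 and O7. S9 stands in the middle of this chain and carries a formal positive charge, and O7 at one end carries the formal negative charge. C1 at the other end bears one hydrogen and a phenyl ring, and that ring has a chlorine para to C1. As drawn, the aryl group lies trans to O7 across the carbon-sulfur double bond. The other reactant, `[CH:4]#[C:8]Br`, is bromoethyne: C8 bears the bromine and C4 bears the hydrogen. At the transition state, the reacting atoms form a ring of five atoms.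

The product, `Clc1ccc([C@@H:1]2[S:9][O:7][CH:4]=[C:8]2Br)cc1`, is a neutral molecule with no formal charges. Its five-membered ring holds one sulfur, one oxygen and three carbons, in the sequence C1, S9, O7, C4, C8 and back to C1. The sulfur and the oxygen are neighbours in this ring. C1 is now a stereocentre with four different substituents: the hydrogen, the chlorinated aryl group, S9 and C8. The bromine remains on C8, a ring alkene carbon next to C1. The hydrogen remains on C4, the other alkene carbon, which is joined to O7. The chlorine keeps its para position on the aryl ring.

This reaction's class has a card, which rests on 49 reactions of our own computing; each is, as drawn, a 1,3-dipolar cycloaddition of a sulfine (a thiocarbonyl oxide) to an alkyne, and has a path that joins its two ends; all of them are computed here along the path that bonds the substituted carbon of the alkyne to the carbon end of the dipole, and vary in the group trans to the oxygen on the thiocarbonyl S-oxide's hydrogen-bearing carbon and in the group on the triple bond. The level is ωB97M-V/def2-TZVP//B3LYP-D3(BJ)/def2-SVP in the gas phase, the energies are electronic, and a barrier counts from the separated molecules. The card's median barrier is 16.8 kcal/mol, and eight of ten of its barriers lie between 14.8 kcal/mol and 23.4 kcal/mol. How far such an estimate carries, the members show: left out in turn and given the median of the others, they are missed by 2.6 kcal/mol on the mean; for 53% of them the estimate lies within two kcal/mol. This reaction's own estimate, made without it, is 16.8 kcal/mol. The calculation gives a barrier of 18.6 kcal/mol. This barrier lies inside the span in which eight of ten of the card's barriers lie. The estimate came out 1.8 kcal/mol too low, a miss smaller than the card's mean error of 2.6 kcal/mol. At the saddle point, C1-C8 measures 2.29 Å to 2.43 Å in eight of ten of the card's reactions, 2.35 Å by the card's estimate and 2.32 Å in the calculation; O7-C4 measures 1.92 Å to 2.09 Å in eight of ten of the card's reactions, 2.02 Å by the card's estimate and 2.09 Å in the calculation. Judged by how far the bond changes have come, the transition state is early.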